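The diene `[CH2:7]=[CH:8]/[CH:3]=[CH:6]/C(F)(F)F` carries a trifluoromethyl group on C6, one end of the chain C6, C3, C8, C7, while the other end, C7, is a plain methylene carbon. In the imide `O=C1[CH:5]=[CH:4]C(=O)N1C1CC1` the alkene carbons C4 and C5 each stand next to a carbonyl group inside a five-membered ring, and the ring nitrogen bears a cyclopropyl group. As drawn, C7-C5 forms and C6-C4 forms. C7-C8 drops to a single bond, C3-C6 drops to a single bond and C5-C4 drops to a single bond, while C8-C3 rises to a double bond. The reacting atoms form a ring of six at an exo transition state, and the product is `O=C1[C@H]2[C@H](C(F)(F)F)C=CC[C@H]2C(=O)N1C1CC1`.

The forecaster reasoned that both carbonyl groups pull electron density from the alkene of the imide. It reasoned that the trifluoromethyl group also pulls density out of the diene, so the match between the partners should be weakened. The barrier was therefore expected to lie somewhat above that of an unsubstituted diene with the same imide, and the exo arrangement was expected to add a little on top. The cyclopropyl group was thought to be too remote to matter. For the reaction energy, the forecaster argued that the trade of two pi bonds for two sigma bonds should release much energy. It expected the fused bicycle and the lost conjugation of the imide to temper that gain slightly.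

A convention comes before any energy: barriers are counted from the separated molecules; unless something else is named they are given in electronic energy, in the gas phase, at ωB97M-V/def2-TZVP//B3LYP-D3(BJ)/def2-SVP. On the same geometries, the barrier in electronic energy above the separated molecules in the gas phase, always with the saddle point and the minima on both sides as optimised at B3LYP-D3(BJ)/def2-SVP, comes to 10.1 kcal/mol at B3LYP-D3(BJ)/def2-SVP, 15.4 kcal/mol at B3LYP-D3(BJ)/def2-TZVP, 12.8 kcal/mol at M06-2X/6-31G(d), 19.4 kcal/mol at ωB97X-D/def2-TZVP and 17.8 kcal/mol at ωB97M-V/def2-TZVP. For the height of the saddle point, the blind forecast of 19.0 kcal/mol for the barrier in electronic energy above the separated molecules at ωB97M-V/def2-TZVP//B3LYP-D3(BJ)/def2-SVP in the gas phase came out 1.2 kcal/mol too high, which counts as a hit. The blind forecast of -37.0 kcal/mol for the reaction energy in electronic energy between the separate, relaxed molecules of the two sides at ωB97M-V/def2-TZVP//B3LYP-D3(BJ)/def2-SVP in the gas phase came out 15.0 kcal/mol too high.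

The zero of the count is a choice of its own. The two partners can meet in a complex before they react, and from there the calculation finds a barrier of 21.1 kcal/mol in electronic energy above the complex of the two partners at ωB97M-V/def2-TZVP//B3LYP-D3(BJ)/def2-SVP in the gas phase. At the level of the geometries, counted from the complex of the two partners the barrier in electronic energy at B3LYP-D3(BJ)/def2-SVP in the gas phase is 5.5 kcal/mol higher than counted from the separated molecules. Keep basis-set superposition in mind: with a double-zeta basis, partners that sit close use each other's basis functions, so the complex and the saddle point both come out a few kcal/mol too low relative to the separated molecules.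

The medium is the remaining setting. For toluene, going from the gas phase to the SMD (solvation model based on density) continuum model of toluene at B3LYP-D3(BJ)/def2-SVP, in electronic energy, moves the barrier, counted from the separated molecules, by 0.9 kcal/mol, which counts as about the same. For acetonitrile, going from the gas phase to the SMD (solvation model based on density) continuum model of acetonitrile at B3LYP-D3(BJ)/def2-SVP, in electronic energy, moves the barrier, counted from the separated molecules, by 0.3 kcal/mol, which counts as about the same.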